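`C[C:7]#[N+:9][O-:4].O=C1C=C(Br)C(=O)[CH:8]=[CH:2]1`

Let us draw the ring in which the bonds change: C7, N9, O4, C8 and C2, five atoms at the saddle point. Three of them come from `C[C:7]#[N+:9][O-:4]`, where C7 carries a methyl group, N9 bears the formal positive charge and O4 the negative one. The other two, C8 and C2, are the unsubstituted carbon-carbon double bond of `O=C1C=C(Br)C(=O)[CH:8]=[CH:2]1`, the side of the ring opposite the carbon that holds the bromine.

Reading across to the product `C[C:7]1=[N:9][O:4][C@@H:8]2C(=O)C(Br)=CC(=O)[C@H:2]12`, we see what has to happen. C7-C2 forms and O4-C8 forms, and these are the two new bonds. C7-N9, drawn triple at the start, is drawn double in the product. C2-C8 drops to a single bond. O4 ends up next to C8, the carbon beside the carbonyl group that neighbours the bromine-bearing carbon, while C7 ends up on C2.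

Now to the energies, and here we must say where we stand: unless something else is named, an energy here is an electronic energy at B3LYP-D3(BJ)/def2-SVP in the gas phase, and a barrier is counted from the separated molecules. The saddle point and the minima on both sides were optimised at that level, and every other level we write on the board is a single point on those structures. What is open, then? How does the barrier of this one step differ when we go to another level? Which way does each shift point, and by how much?

We take the shifts before the barriers, one level at a time. With the same name and the other basis set, set against B3LYP-D3(BJ)/def2-SVP, B3LYP-D3(BJ)/def2-TZVP//B3LYP-D3(BJ)/def2-SVP raises the barrier, counted from the separated molecules, by 3.3 kcal/mol, both in electronic energy in the gas phase. Next in line, set against B3LYP-D3(BJ)/def2-SVP, PBE0-D3(BJ)/def2-SVP//B3LYP-D3(BJ)/def2-SVP moves the barrier, counted from the separated molecules, by 0.5 kcal/mol, which counts as about the same, both in electronic energy in the gas phase. For its partner, set against B3LYP-D3(BJ)/def2-SVP, PBE0-D3(BJ)/def2-TZVP//B3LYP-D3(BJ)/def2-SVP raises the barrier, counted from the separated molecules, by 2.3 kcal/mol, both in electronic energy in the gas phase. And for the remaining level, set against B3LYP-D3(BJ)/def2-SVP, ωB97X-D/def2-SVP//B3LYP-D3(BJ)/def2-SVP raises the barrier, counted from the separated molecules, by 3.8 kcal/mol, both in electronic energy in the gas phase.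

With the shifts on the board we can write the heights themselves beside them, in the same order. For this cycloaddition, the barrier in electronic energy above the separated molecules in the gas phase, always with the saddle point and the minima on both sides as optimised at B3LYP-D3(BJ)/def2-SVP, comes to 2.8 kcal/mol at B3LYP-D3(BJ)/def2-SVP, 6.2 kcal/mol at B3LYP-D3(BJ)/def2-TZVP, 2.3 kcal/mol at PBE0-D3(BJ)/def2-SVP, 5.1 kcal/mol at PBE0-D3(BJ)/def2-TZVP and 6.6 kcal/mol at ωB97X-D/def2-SVP.

That leaves the other side of the profile, product against separated reactants. At the geometry's own level we have a -34.5 kcal/mol reaction energy in electronic energy between the separate, relaxed molecules of the two sides at B3LYP-D3(BJ)/def2-SVP in the gas phase. Then we note a -30.5 kcal/mol reaction energy in electronic energy between the separate, relaxed molecules of the two sides at B3LYP-D3(BJ)/def2-TZVP//B3LYP-D3(BJ)/def2-SVP in the gas phase. The third entry is a -41.1 kcal/mol reaction energy in electronic energy between the separate, relaxed molecules of the two sides at PBE0-D3(BJ)/def2-SVP//B3LYP-D3(BJ)/def2-SVP in the gas phase. Beside it stands a -38.7 kcal/mol reaction energy in electronic energy between the separate, relaxed molecules of the two sides at PBE0-D3(BJ)/def2-TZVP//B3LYP-D3(BJ)/def2-SVP in the gas phase. The final line on the board is a -40.9 kcal/mol reaction energy in electronic energy between the separate, relaxed molecules of the two sides at ωB97X-D/def2-SVP//B3LYP-D3(BJ)/def2-SVP in the gas phase.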